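Which bonds have to change before `CN1[C@H]2[C@H]3C[C@@H]1[C@H]32` can turn into `C[N+]1=CC[C@H]2[CH-][C@H]21`? Read off the labelled reaction `C[N:9]1[C@H]2[C@H]3C[C@@H:2]1[C@H:6]32>>C[N+:9]1=[CH:2]C[C@@H]2[C@H]1[CH-:6]2`, the list has two entries. C2-C6 breaks. N9-C2 rises to a double bond. Nothing new closes in this step.

What does that do to the skeleton as drawn? In the reactant, C2 is bonded to the methyl-bearing nitrogen N9, to a methylene carbon and to C6. In the product, N9 carries a formal positive charge and C6 a formal negative charge, and C6 remains a member of a three-membered carbon ring. A neutral amine has become a species with separated formal charges, all within one molecule.

A sceptic has two questions at this point. How high is the saddle point above the reactant minimum? And how does the value depend on the level that is asked? An answer means nothing until its conventions are fixed: the level is B3LYP-D3(BJ)/def2-SVP in the gas phase and the energies are given in electronic energy, unless something else is named; a barrier is counted from the minimum at the reactant end of the path. The saddle point and the minima on both sides were optimised at that level, and every other level is a single point on those structures.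

Start with the geometry's own level, where the climb comes out as a barrier of 32.8 kcal/mol in electronic energy above the minimum at the reactant end of the path at B3LYP-D3(BJ)/def2-SVP in the gas phase. What remains when the dispersion term is left out? Then the calculation finds a barrier of 32.6 kcal/mol in electronic energy above the minimum at the reactant end of the path at B3LYP/def2-SVP//B3LYP-D3(BJ)/def2-SVP in the gas phase. What does the third level in the set say of the same saddle point? Here the answer is a barrier of 39.5 kcal/mol in electronic energy above the minimum at the reactant end of the path at M06-2X/def2-TZVP//B3LYP-D3(BJ)/def2-SVP in the gas phase.

What does the step cost between its two end points? The geometry's own level yields a reaction energy in electronic energy between the minima at the two ends of the path at B3LYP-D3(BJ)/def2-SVP in the gas phase that comes to 25.0 kcal/mol. Next stands a reaction energy in electronic energy between the minima at the two ends of the path at B3LYP/def2-SVP//B3LYP-D3(BJ)/def2-SVP in the gas phase that comes to 25.0 kcal/mol. The last of the three levels has a reaction energy in electronic energy between the minima at the two ends of the path at M06-2X/def2-TZVP//B3LYP-D3(BJ)/def2-SVP in the gas phase that comes to 27.3 kcal/mol.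

Only now come the shifts of the barrier, in the same order of levels. As for the dispersion term, at B3LYP-D3(BJ)/def2-SVP, in electronic energy, the D3(BJ) dispersion term moves the barrier, counted from the minimum at the reactant end of the path, by 0.2 kcal/mol, which counts as about the same. As for the remaining level, set against B3LYP-D3(BJ)/def2-SVP, M06-2X/def2-TZVP//B3LYP-D3(BJ)/def2-SVP raises the barrier, counted from the minimum at the reactant end of the path, by 6.8 kcal/mol, both in electronic energy in the gas phase.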